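The forecaster could see the two drawn structures, the list of bonds that change, the level of theory and the medium; no energy, length or bond order from the calculation was available. The reactant `C[N:2]1C[CH:8]1[O:4][C:3](N)=O` is a three-membered ring that holds the methyl-bearing nitrogen N2, a methylene carbon and the carbon C8. C8 carries the oxygen O4, and O4 is joined to the carbonyl carbon C3, which also bears an amino group. In the product `C[N:2](C[CH:8]=[O:4])[C:3](N)=O` the small ring is gone. N2 is now attached to C3, and C8 has become the carbon of an aldehyde group with O4 as its oxygen. Read as a whole, `C[N:2]1C[CH:8]1[O:4][C:3](N)=O>>C[N:2](C[CH:8]=[O:4])[C:3](N)=O` moves the carbamoyl group from oxygen to nitrogen. N2-C3 forms, C3-O4 breaks and N2-C8 breaks. C8-O4 rises to a double bond. The four reacting atoms N2, C8, O4 and C3 are linked one to the next, so they close a ring of four atoms as N2 approaches C3.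

From these structures the forecaster reasoned that the lone pair on N2 could reach C3 only through this tight four-centre arrangement, and it reasoned that such a shift should be expensive. The forecaster thought that opening of the small ring would ease the cleavage of N2-C8. It judged the alkylated nitrogen a reasonably good nucleophile. The amino group on C3 was expected to temper the reactivity of the carbonyl carbon. The forecaster concluded that the four-centre constraint would nevertheless keep the barrier up. For the geometry, the forming bond N2-C3 was expected to be advanced but incomplete, and the ring bond N2-C8 was expected to be stretched beyond its ring value to about the same length. The forecaster inferred that both changes would be comparable in progress, so that the transition state should lie in the middle of the path.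

The geometry of the saddle point comes next, beginning with the new bond. The optimised structure has N2-C3 at 1.69 Å at the transition state, against N2-C3 at 1.40 Å at the product end of the path. The blind forecast of 1.95 Å for N2-C3 at the transition state came out 0.26 Å too long. The departing oxygen is described by C3-O4 at 1.85 Å, to be set beside C3-O4 at 1.36 Å at the reactant end of the path. For the ring bond the calculation finds N2-C8 at 1.50 Å at the transition state, starting from N2-C8 at 1.42 Å at the reactant end of the path. On this ring bond, the blind forecast of 1.85 Å for N2-C8 at the transition state came out 0.35 Å too long.

How far each bond has come is a matter of bond orders; charges are IAO charges and bond orders are Wiberg bond orders in the IAO basis, at B3LYP-D3(BJ)/def2-SVP. In these terms N2-C3 has made 55% of its change in bond order at the transition state, and C3-O4 has made 60% of its change in bond order. For the bond within the three-membered ring, N2-C8 has made 19% of its change in bond order. N2-C8 thus lags further behind N2-C3 than the forecaster expected when it guessed comparable progress. The comparison of the two breaking bonds is direct: the bond order of C3-O4 at the transition state, 0.40, is smaller than that of N2-C8, 0.82. As for the sequence, along the path C3-O4 and N2-C3 change together, while along the path N2-C8 lags behind C3-O4. The path has a single stage. The charges on the two heteroatoms can be followed as well. The oxygen goes from O4 with a charge of -0.37 e at the reactant end of the path to O4 with a charge of -0.57 e at the transition state. The nitrogen goes from N2 with a charge of -0.26 e at the reactant end of the path to N2 with a charge of -0.10 e at the transition state. Over the three bonds, on average the three forming and breaking bonds stand at 45% of their change in bond order. Regarding the place of the saddle point on the path, the blind forecast that the transition state would be central holds: the transition state is central.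

The remaining question is the energy. The convention is stated once: what follows is electronic energy at ωB97M-V/def2-TZVP on geometries from B3LYP-D3(BJ)/def2-SVP in the gas phase wherever nothing else is named, with each barrier counted from the minimum at the reactant end of the path. Between reactant and product the computed path has a reaction energy in electronic energy between the minima at the two ends of the path at ωB97M-V/def2-TZVP//B3LYP-D3(BJ)/def2-SVP in the gas phase that comes to -16.1 kcal/mol. Two other functionals bracket the height of the saddle point, with a barrier in electronic energy above the minimum at the reactant end of the path at B3LYP-D3(BJ)/def2-SVP in the gas phase that comes to 43.1 kcal/mol. The second of them yields a barrier in electronic energy above the minimum at the reactant end of the path at M06-2X/def2-TZVP//B3LYP-D3(BJ)/def2-SVP in the gas phase that comes to 46.2 kcal/mol. The reference treatment gives a barrier in electronic energy above the minimum at the reactant end of the path at ωB97M-V/def2-TZVP//B3LYP-D3(BJ)/def2-SVP in the gas phase that comes to 44.1 kcal/mol. The blind forecast of 36.0 kcal/mol for the barrier in electronic energy above the minimum at the reactant end of the path at ωB97M-V/def2-TZVP//B3LYP-D3(BJ)/def2-SVP in the gas phase came out 8.1 kcal/mol too low.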